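Notes to self, starting at the reactant end of the path, where no bond has started to change. The step as drawn: `O=[C:3]1[CH2:9][CH:7]=[CH:4][C@H:6](C2CCC2)[O:1]1>>O=[C:3]=[O:1].C1CC(/[CH:6]=[CH:4]\[CH:7]=[CH2:9])C1`. As drawn, from left to right, this step is a retro-hetero-Diels-Alder loss of carbon dioxide from a 3,6-dihydro-2-pyranone to a diene.

The reactant is one molecule, a six-membered cyclic ester. Walking round the ring: O1 is the ring oxygen of the ester, bonded to the carbonyl carbon C3 and to C6. C3 also carries the carbonyl oxygen outside the ring, which has no label, and its third neighbour is C9. C9 is a methylene carbon, bonded to C3 and C7. C7 and C4 are the ring's two alkene carbons, joined by a double bond, each with one hydrogen. C4 is bonded to C6, and C6 closes the ring back to O1. All six ring atoms are reacting atoms.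

Now what they carry. C6 bears one hydrogen and a cyclobutyl group, and it is the one stereocentre of the molecule. The cyclobutyl group is a saturated four-membered carbon ring, attached to C6 through one of its carbons; none of its atoms has a label, and it comes through the step intact. C9, C7 and C4 bear hydrogens and nothing else, and the substituent on C3 is the carbonyl oxygen.

Bond changes. C9-C3 breaks and C6-O1 breaks, and no bond forms between atoms that were unbonded in the reactant. Those two cuts open the ring in two places, so one molecule becomes two. C3 leaves with O1 and the unlabelled oxygen as carbon dioxide: O1-C3 rises to a double bond, and C3 goes from three neighbours to two. The other four ring atoms stay joined as a chain of carbons, C9, C7, C4, C6. C9-C7 rises to a double bond, C4-C6 rises to a double bond, and C7-C4 drops to a single bond. The product is a diene with C9 as its terminal methylene and the cyclobutyl group on C6 at the other end of the chain. C6 now has three neighbours, a hydrogen, C4 and the cyclobutyl carbon, and its stereocentre is gone.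

A bond's progress is the share made of its change in Wiberg bond order from end to end of the path; the energies, electronic, in the gas phase, at B3LYP-D3(BJ)/def2-SVP, count from the minimum at the reactant end of the path. 41.7 kcal/mol up to the saddle point, +1.2 kcal/mol from end to end of the path. At the saddle point C9-C3 measures 1.78 Å (bond order 0.60) and C6-O1 measures 2.25 Å (bond order 0.23). On the mean the two breaking bonds have come 56% of their way at the saddle point; the 409 steps of its class computed alike show a median of 53%, eight of ten between 50% and 56%: this step lies at the upper edge of that span, within a point of its end. Up to a reaction energy of -0.4 kcal/mol, their median, these steps make up the half with the lower reaction energies, with saddle points at a median of 53%; the other half at 54%: within a point of each other: in this class the two halves do not part; this step is of the half with the higher reaction energies. Its class beside two others computed alike, in the order of their median reaction energies; each gives that median and the median of how far the bonds have come at the saddle points: a 1,3-dipolar cycloaddition of an azomethine ylide to an alkyne, 123 steps: -67.2 kcal/mol, 21%; a [2+2] cycloaddition of two ketenes to a cyclobutane-1,3-dione, 68 steps: -27.8 kcal/mol, 39%; this step's class, 409 steps: -0.4 kcal/mol, 53%. Over the steps of this step's class the bond in C9-C3's place is the further along at the saddle point in 0 of every 100, the one in C6-O1's place in 100; in 0 the two are level or no call can be made; in this step C6-O1 is the further along. Eight of ten or more of the steps of this step's class keep within 3 points of its median; allow for as much on a next step of the class.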